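`FC(F)(F)[C:8]#[N+:4][S-:9].CCS(=O)(=O)[C:2]#[N:3]>>CCS(=O)(=O)[c:2]1[s:9][n:4][c:8](C(F)(F)F)[n:3]1`

`FC(F)[C:8]#[N+:4][S-:9].CCS(=O)(=O)[C:2]#[N:3]>>CCS(=O)(=O)[c:2]1[s:9][n:4][c:8](C(F)F)[n:3]1`

One class holds both reactions shown: taken from left to right as drawn, either one is a 1,3-dipolar cycloaddition of a nitrile sulfide to a cyano group.

One change separates the two structures: the group on C8 is trifluoromethyl in the trifluoromethyl member and difluoromethyl in the difluoromethyl member, where a hydrogen takes the place of one fluorine. Left-hand side, in both members: two molecules. One is the nitrile sulfide, with C8 triple-bonded to N4 and N4 bonded to S9, a formal plus charge on N4 and a formal minus charge on S9. The other has an ethylsulfonyl group on C2, and C2 is triple-bonded to N3. Right-hand side: one molecule with a five-membered ring, the ethylsulfonyl group on it. Ring order: C2, S9, N4, C8, N3, then C2 again. C8-N3 forms and S9-C2 forms, two new bonds. C8-N4 and N3-C2 are triple on the left-hand side and ring bonds on the right-hand side; both atom pairs stay bonded, and the formal charges are gone. The changed group sits directly on C8 on both sides, on an atom whose bonds change.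

The reaction energies compared are electronic ones, from the single level B3LYP-D3(BJ)/def2-SVP; either member's reaction energy is a difference between the separate, relaxed molecules of the two sides: right-hand side less left-hand side; the four numbers rest on the structures optimised in the gas phase; reaction energies are ranked with their signs, the more negative being the lower, and not ranked at 1.0 kcal/mol or less apart.

The reaction energies in the gas phase are -67.5 kcal/mol (the trifluoromethyl member) and -66.5 kcal/mol (the difluoromethyl member), 1.0 kcal/mol from each other: no lower member is named.

For the reaction energy in a conductor-like polarizable continuum model of toluene the calculation returns -66.8 kcal/mol for the trifluoromethyl member and -64.9 kcal/mol for the difluoromethyl member; the difference comes to 1.9 kcal/mol, and the lower value belongs to the trifluoromethyl member.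

The difference, the difluoromethyl member's reaction energy less the trifluoromethyl member's, is what a formal exchange would cost or give: the difluoromethyl member's reaction forwards together with the trifluoromethyl member's backwards.

On going from the gas phase to the conductor-like model of toluene the reaction energy of the trifluoromethyl member shifts by +0.7 kcal/mol, the one of the difluoromethyl member by +1.6 kcal/mol: the difference goes from +1.0 kcal/mol to +1.9 kcal/mol, a change of 0.9 kcal/mol.

In this class, where 40 pairs of 30 reactions are counted, one reaction energy shifts by 2.3 kcal/mol and a pair's difference by 0.7 kcal/mol (median sizes); in eight pairs out of ten the difference changes by 1.6 kcal/mol at most; for the 32 pairs that can be ranked in the gas phase, the ranking in the conductor-like model of toluene is the same in 30, reversed in none and too close to call in 2; this pair is one of the pairs counted for the class.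

For a pair of the class that was not counted, the difference in the gas phase serves as the estimate in the conductor-like model of toluene, to within 1.6 kcal/mol eight times out of ten; in 30 of the 32 ranked pairs the lower member stays the same; one reaction energy alone shifts by 2.3 kcal/mol in the median, at least double the 0.7 kcal/mol of a difference; what is measured is the change of medium, not the error of the continuum model.

This pair: a change of 0.9 kcal/mol in the difference, within the 1.6 kcal/mol that covers eight pairs in ten; the call is too close in the gas phase; in the conductor-like model of toluene the lower reaction energy belongs to the trifluoromethyl member.

How often such an estimate holds was counted on some computed cases of the class; for further cases it may hold less often.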